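`COC(=O)C[N+:5](=[CH2:4])[O-:9].Fc1ccc([C:7]#[CH:2])cc1`

Notes to self on this step. Five atoms make up the ring in which the bonds change: C4, N5, O9, C2 and C7. The reaction as drawn: `COC(=O)C[N+:5](=[CH2:4])[O-:9].Fc1ccc([C:7]#[CH:2])cc1>>COC(=O)C[N:5]1[CH2:4][C:7](c2ccc(F)cc2)=[CH:2][O:9]1`.

As drawn, from left to right, this step is a 1,3-dipolar cycloaddition of a nitrone to an alkyne.

Reading the left side: N5 carries the methylene carbon C4 through a double bond, O9 through a single bond, and a methylene arm that ends in the methyl ester. The plus sits on N5 and the minus on O9. In the alkyne, C7 bears the para-fluorophenyl ring, and C2 is the terminal carbon with its hydrogen.

Reading the right side: C4-C7 and O9-C2 are the two new bonds. C4-N5 drops to a single bond, and C7-C2 is triple on the left and double on the right. The product ring holds five atoms, N5, C4, C7, C2 and O9, and O9 stays bonded to N5 inside it. The ester arm remains on N5, the aryl ring remains on C7, and C2 keeps its hydrogen.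

Conventions for these notes: the setting, unless another is named: electronic energy, B3LYP-D3(BJ)/def2-SVP, the gas phase, with a barrier measured from the complex of the two partners. For the bonds, charges are IAO charges and bond orders are Wiberg bond orders in the IAO basis.

Now the atom pairs to watch, C4 with C7 and O9 with C2. 1% of the way along the stretch of the path in which the bonds change, the electronic energy at B3LYP-D3(BJ)/def2-SVP in the gas phase lies 7.2 kcal/mol above the complex of the two partners; C4-C7 measures 2.74 Å (bond order 0.05), O9-C2 measures 2.46 Å (0.07).

Where does the transition state lie? The transition state lies at 41% of the stretch of the path in which the bonds change.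

How high is it? The saddle point comes out with a barrier of 14.7 kcal/mol at B3LYP-D3(BJ)/def2-SVP in the gas phase, in electronic energy, above the complex of the two partners. Beside that stands a barrier of 17.8 kcal/mol at ωB97M-V/def2-TZVP//B3LYP-D3(BJ)/def2-SVP in the gas phase, in electronic energy, above the complex of the two partners.

How far have the bond changes come at that point? Judged by how far the bond changes have come at the transition state, 31% on average (under 40% early, over 60% late), the transition state is early; the per cent of the stretch says where it lies on the way, which is another measure.

Do C4-C7 and O9-C2 change together, or one after the other? Along the path C4-C7 and O9-C2 change together. Along the path the bonds change in one stage.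

Which of the two new bonds has come further at the transition state? At the transition state, C4-C7 and O9-C2 are about equally far along.

And where does each one pass its midpoint? C4-C7 reaches half of its change at 54% of the stretch of the path in which the bonds change, and O9-C2 reaches half of its change at 56% of that stretch.

Back to the same two atom pairs, C4 with C7 and O9 with C2, at the next point on the path. 99% of the way along the stretch of the path in which the bonds change, the electronic energy at B3LYP-D3(BJ)/def2-SVP in the gas phase lies 33.4 kcal/mol below the complex of the two partners; C4-C7 measures 1.58 Å (bond order 0.95), O9-C2 measures 1.43 Å (1.01).

At 99% of that stretch the path is not yet at its end: the energy there lies 12.1 kcal/mol above the minimum at the product end of the path. The calculation gives a -45.5 kcal/mol reaction energy at B3LYP-D3(BJ)/def2-SVP in the gas phase, in electronic energy, between the minima at the two ends of the path.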